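`COC(=O)[C:5]1=[C:8](C(OC)OC)[N:6](C)[C:3](=[O:2])[C:4]1=[O:10]>>COC(=O)[C:5](/[C:8](C(OC)OC)=[N:6]/C)=[C:4]=[O:10].[C-:3]#[O+:2]`

`COC(=O)[C:5]1=[C:8](C(F)(F)F)[N:6](C)[C:3](=[O:2])[C:4]1=O>>COC(=O)[C:5](/[C:8](C(F)(F)F)=[N:6]/C)=[C:4]=O.[C-:3]#[O+:2]`

Taken from left to right as drawn, each of the two reactions is a loss of carbon monoxide from a pyrrole-2,3-dione to an imidoylketene.

The single change between the two structures is the group on C8: the dimethoxymethyl member carries a dimethoxymethyl group there, the trifluoromethyl member a trifluoromethyl group. The left-hand side of each reaction is one molecule built on a five-membered ring. The ring atoms are N6, C3, C4, C5 and C8; O2 stands on C3 as a carbonyl oxygen, C4 carries a second carbonyl oxygen, N6 a methyl group and C5 a methyl ester group, and C5-C8 is drawn as a double bond. The right-hand side of each reaction is two molecules: carbon monoxide, made up of C3 and O2, and an open-chain imidoylketene that holds all the other atoms. N6-C3 and C3-C4 break, and the ring is gone. N6-C8 rises to a double bond, and so does C4-C5, which gives the ketene unit on C5. C5-C8 drops to a single bond. C3-O2 becomes the triple bond of carbon monoxide. On the left-hand side the changed group stands on a ring atom; on the right-hand side it stands on the imine carbon of the open chain. On both sides that atom is C8, an end of N6-C8 and of C5-C8, so the group sits directly on an atom whose bonds change. C8 is also next to N6, an end of the broken bond N6-C3.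

Reactants and products keep the structures optimised at B3LYP-D3(BJ)/def2-SVP, at whichever level their energy is computed; only the level changes; the reaction energies stay electronic and in the gas phase; lower means further towards the negative; at 1.0 kcal/mol or less apart, two reaction energies are too close to call; right-hand side less left-hand side, taken between the separate, relaxed molecules of the two sides: that is either member's reaction energy.

At M06-2X/def2-TZVP, 32.1 kcal/mol is computed as the reaction energy of the dimethoxymethyl member, 23.8 kcal/mol as that of the trifluoromethyl member; the difference comes to 8.3 kcal/mol, and the lower value belongs to the trifluoromethyl member.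

At ωB97M-V/def2-TZVP the dimethoxymethyl member shows a reaction energy of 32.4 kcal/mol, the trifluoromethyl member one of 24.4 kcal/mol; the difference comes to 8.0 kcal/mol, and the lower value belongs to the trifluoromethyl member.

On paper, the trifluoromethyl member's reaction forwards and the dimethoxymethyl member's backwards add up to an exchange, whose energy is the trifluoromethyl member's reaction energy less the dimethoxymethyl member's.

On going from M06-2X/def2-TZVP to ωB97M-V/def2-TZVP the reaction energy of the dimethoxymethyl member shifts by +0.3 kcal/mol, the one of the trifluoromethyl member by +0.6 kcal/mol; the difference reads -8.3 kcal/mol at M06-2X/def2-TZVP and -8.0 kcal/mol at ωB97M-V/def2-TZVP and so changes by 0.3 kcal/mol.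

The count for this class covers 252 pairs built from 158 reactions: this change of level shifts a reaction energy by 0.3 kcal/mol and the difference within a pair by 0.3 kcal/mol, median sizes; in eight pairs out of ten the difference changes by at most 0.6 kcal/mol; of 190 pairs with a lower member at M06-2X/def2-TZVP, that member is still the lower at ωB97M-V/def2-TZVP in 181, the other one in none, and the call is too close in 9; this pair is one of the pairs counted for the class.

Given a further pair from this class, take the difference at ωB97M-V/def2-TZVP to be its value at M06-2X/def2-TZVP: within 0.6 kcal/mol of that value eight times out of ten; the lower member stays the lower in 181 of 190 pairs that can be ranked; in this class one reaction energy alone shifts no more than a difference changes: 0.3 kcal/mol against 0.3 kcal/mol in the median; the 0.6 kcal/mol reflects how the differences scatter, not how accurate either level is.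

For this pair the rule is off by 0.3 kcal/mol, a miss within the 0.6 kcal/mol that covers eight pairs in ten; and the trifluoromethyl member keeps the lower reaction energy from M06-2X/def2-TZVP to ωB97M-V/def2-TZVP.

How often such an estimate holds was counted on some computed cases of the class; for further cases it may hold less often.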